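The bonds that have to be made and broken in `[cH:8]1[cH:5][n:11][n:3][cH:4][n:6]1.COB(OC)/[CH:7]=[CH:9]/C>>COB(OC)[C@@H:7]1[C@H:4]2[N:3]=[N:11][C@H:5]([CH:8]=[N:6]2)[C@H:9]1C` come to two new ones, C5-C9 and C4-C7, and none lost outright. The step drawn here, read from left to right, is a Diels-Alder reaction of an azine with an alkene. The azine, `[cH:8]1[cH:5][n:11][n:3][cH:4][n:6]1`, is a six-membered ring of three carbons, C4, C5 and C8, and three nitrogens, N3, N6 and N11; N3 and N11 are neighbours, and N6 stands between C4 and C8. The alkene, `C/[CH:9]=[CH:7]/B(OC)OC`, has its double bond between C7 and C9 and is drawn as the E isomer. C7 carries a hydrogen and a dimethoxyboryl group, and C9 carries a hydrogen and a methyl group. C4 and C5, the ring carbons that take up the alkene, each carry one hydrogen. The product, `COB(OC)[C@@H:7]1[C@@H:4]2[N:6]=[CH:8][C@@H:5]([N:11]=[N:3]2)[C@H:9]1C`, is a single bicyclic molecule with C4 and C5 as bridgeheads, linked by three two-atom bridges: N3 and N11, N6 and C8, C7 and C9. N11-N3 rises to a double bond, and C8-N6 rises to a double bond. C5-N11, N3-C4, C8-C5 and C4-N6 each drop to a single bond, and C9-C7 drops to a single bond. C4, C5, C7 and C9 are all drawn as stereocentres. The energies are electronic, in the gas phase; the geometries come from B3LYP-D3(BJ)/def2-SVP and stay the same at both levels; reaction energies are differences between the separate, relaxed molecules of the two sides. From B3LYP/def2-SVP to B3LYP-D3(BJ)/def2-SVP this step's reaction energy goes from -2.9 kcal/mol to -13.4 kcal/mol, a shift of -10.5 kcal/mol. Within the class, over 586 counted steps, the median shift is -10.4 kcal/mol and eight of ten fall between -12.3 kcal/mol and -8.6 kcal/mol; this step is among those counted and lies inside that span. On a further step of the class, the estimate of the reaction energy at B3LYP-D3(BJ)/def2-SVP is the value at B3LYP/def2-SVP less 10.4 kcal/mol, allowing 1.9 kcal/mol, as far as that span reaches from the median; that margin is on the change of level alone. This step by the rule: -2.9 kcal/mol less 10.4 kcal/mol comes to -13.3 kcal/mol; the value computed at B3LYP-D3(BJ)/def2-SVP is -13.4 kcal/mol; 0.1 kcal/mol apart, inside the margin.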